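Question: which bonds change in `Cl[C:7]1=[CH:1][CH:3]=[CH:8]C1.N#C[C:2]#[C:6]C#N>>N#C[C:2]1=[C:6](C#N)[C@@H:8]2C[C@@:7]1(Cl)[CH:1]=[CH:3]2`, and what barrier do two kinds of calculation give it?

Chlorine sits on C7 and hydrogen on C8, the two ends of the diene in `Cl[C:7]1=[CH:1][CH:3]=[CH:8]C1`, and a methylene carbon links C7 and C8 within a five-membered ring. Each of the alkyne carbons C2 and C6 of `N#CC#CC#N` bears a cyano group. The step drawn here, read from left to right, is a Diels-Alder reaction with an alkyne as the dienophile.

The diene is the chain C7, C1, C3, C8, with double bonds at C7-C1 and C3-C8, joined by the single bond C1-C3. The triple bond C2-C6 lies between the two cyano groups. Two bonds form: C7-C2 joins the chlorine-bearing end of the diene to one alkyne carbon, and C8-C6 joins the hydrogen-bearing end to the other alkyne carbon. Each of C7-C1 and C3-C8 drops to a single bond, C1-C3 rises to a double bond, and C2-C6 drops from a triple to a double bond. The atoms C7, C1, C3, C8, C6 and C2 make up the ring of six reacting atoms at the saddle point. In the product `N#C[C:6]1=[C:2](C#N)[C@:7]2(Cl)[CH:1]=[CH:3][C@H:8]1C2`, C7 and C8 are bridgeheads joined by three bridges: the methylene carbon, the double bond C1-C3, and the double bond C2-C6, with a cyano group on each of C2 and C6. C7 keeps its chlorine and C8 its hydrogen.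

Geometries from B3LYP-D3(BJ)/def2-SVP; on them electronic energies in the gas phase, barriers from the separated molecules. This step's barrier reads 16.8 kcal/mol at B3LYP/def2-SVP and 7.2 kcal/mol at B3LYP-D3(BJ)/def2-SVP, a move by -9.6 kcal/mol. Eight of ten of the 78 steps of its class computed alike show a move between -9.8 kcal/mol and -7.3 kcal/mol, with a median of -8.5 kcal/mol: this step lies inside that span. A next step of this class computed alike: its barrier at B3LYP/def2-SVP plus the class's median, give or take 1.3 kcal/mol, is what to expect at B3LYP-D3(BJ)/def2-SVP: it held in eight of ten or more of these steps. For this step too the sum came within the allowance: 8.3 kcal/mol, 1.1 kcal/mol from its barrier at B3LYP-D3(BJ)/def2-SVP; taken as it is, the barrier at B3LYP/def2-SVP misses that at B3LYP-D3(BJ)/def2-SVP by 9.6 kcal/mol; this step is itself among the 78 steps counted.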